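`Br[C@H:6]1[CH2:3][C:9](c2ccccc2)=[N:2]1`

A bromine atom and a hydrogen atom sit on C6, which is also bonded to N2 and to the methylene carbon C3. A phenyl group sits on C9, and C9 carries the double bond to N2. The reactant holds a four-membered ring. The reaction as drawn is `Br[C@H:6]1[CH2:3][C:9](c2ccccc2)=[N:2]1>>Br/[CH:6]=[N:2]\[C:9](c1ccccc1)=[CH2:3]`.

Setting the two sides against each other settles which bonds change. C3-C6 breaks. C3-C9 rises to a double bond and N2-C6 rises to a double bond, while C9-N2 drops to a single bond. No bond to the bromine atom or to the phenyl group changes.

The step drawn here, read from left to right, is a four-electron ring opening of a 1-azetine.

How high is the saddle point between the two ends? Does its height stay one number when the kind of energy changes, or when the count starts somewhere else?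

What follows is electronic energy at ωB97M-V/def2-TZVP on geometries from B3LYP-D3(BJ)/def2-SVP in the gas phase wherever nothing else is named, with each barrier counted from the reactant at its lowest located minimum. For this ring opening, the calculation has a barrier in electronic energy above the reactant at its lowest located minimum at ωB97M-V/def2-TZVP//B3LYP-D3(BJ)/def2-SVP in the gas phase that comes to 45.4 kcal/mol.

What happens to that height once the vibrations enter? The first correction brings a barrier in electronic energy with zero-point energy above the reactant at its lowest located minimum at ωB97M-V/def2-TZVP//B3LYP-D3(BJ)/def2-SVP in the gas phase that comes to 43.4 kcal/mol. Enthalpy comes next, and going from electronic energy to enthalpy at B3LYP-D3(BJ)/def2-SVP in the gas phase lowers the barrier, counted from the reactant at its lowest located minimum, by 2.0 kcal/mol.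

What, then, is the free energy of activation? It is the quantity that fixes the rate of a step at a given temperature. For this ring opening the calculation arrives at a barrier in free energy (harmonic, 1 atm) above the reactant at its lowest located minimum at ωB97M-V/def2-TZVP//B3LYP-D3(BJ)/def2-SVP in the gas phase that comes to 43.5 kcal/mol.

Does the treatment of the low modes move that figure? Treating them after Grimme gives a barrier in free energy (low modes after Grimme, 1 atm) above the reactant at its lowest located minimum at ωB97M-V/def2-TZVP//B3LYP-D3(BJ)/def2-SVP in the gas phase that comes to 43.5 kcal/mol.

What of the standard state? The second standard state, with harmonic modes, gives a barrier in free energy (harmonic, 1 M) above the reactant at its lowest located minimum at ωB97M-V/def2-TZVP//B3LYP-D3(BJ)/def2-SVP in the gas phase that comes to 43.5 kcal/mol. With the low modes after Grimme, that same standard state gives a barrier in free energy (low modes after Grimme, 1 M) above the reactant at its lowest located minimum at ωB97M-V/def2-TZVP//B3LYP-D3(BJ)/def2-SVP in the gas phase that comes to 43.5 kcal/mol.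

From where is the count made? The path itself ends in a minimum on the reactant side, and this is a starting point of its own. From that zero the step has a barrier in electronic energy above the minimum at the reactant end of the path at ωB97M-V/def2-TZVP//B3LYP-D3(BJ)/def2-SVP in the gas phase that comes to 45.4 kcal/mol.

Where does the step lead?

The opening has a reaction energy in electronic energy between the minima at the two ends of the path at ωB97M-V/def2-TZVP//B3LYP-D3(BJ)/def2-SVP in the gas phase that comes to 0.6 kcal/mol.

The path shows a reaction energy in electronic energy between the minima at the two ends of the path at B3LYP-D3(BJ)/def2-SVP in the gas phase that comes to -5.4 kcal/mol.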